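I read the reaction as drawn: `N#Cc1cccc([CH2:2][C:4](=[O:6])[N-:7][Br:1])c1>>N#Cc1cccc([CH2:2][N:7]=[C:4]=[O:6])c1.[Br-:1]`. On the left, N7 carries the negative charge and Br1. N7 is also bonded to C4, the carbonyl carbon, and C4 holds O6. C4 is bonded to the methylene carbon C2. C2 sits on a benzene ring, and a cyano group stands meta to it on that ring. On the right, C2 is bonded to N7, N7 is joined to C4 by a double bond, and C4 keeps O6. Bromide stands alone.

As drawn, from left to right, this step is a Hofmann rearrangement of an N-haloamide anion to an isocyanate and a halide ion.

I count the changes. C2-N7 forms. C2-C4 breaks. N7-Br1 breaks. C4-N7 rises to a double bond. So one bond forms and two break, and C2 has moved from C4 to N7. That settles the bonds.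

How high is the pass, and how far down is the other side? I have no number yet, so I begin with the forecaster's reasoning. The forecaster pictured the reactant as a loosely held anion with a weak nitrogen-bromine bond. It reasoned that the isocyanate and a well solvated bromide should lie below that reactant. The forecaster argued that a strong carbon-nitrogen double bond should more than repay the lost carbon-carbon and nitrogen-bromine bonds. For the barrier it expected everything to hang on how well C2 bridges C4 and N7 as bromide leaves. The forecaster thought the ring should help C2 carry partial positive charge. The meta cyano group would work slightly against that help, and the forecaster judged a primary migrating carbon to add cost. The anionic nitrogen should ease the loss of bromide, and the surrounding solvent should stabilise the departing ion.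

Now I need energies, and I fix the convention: what follows is electronic energy at ωB97M-V/def2-TZVP on geometries from B3LYP-D3(BJ)/ma-def2-SVP (with p functions on hydrogen) in a conductor-like polarizable continuum model of water wherever nothing else is named, with each barrier counted from the minimum at the reactant end of the path; the geometries were optimised in that medium too. The saddle point between the two ends has a barrier in electronic energy above the minimum at the reactant end of the path at ωB97M-V/def2-TZVP//B3LYP-D3(BJ)/ma-def2-SVP (with p functions on hydrogen) in a conductor-like polarizable continuum model of water that comes to 19.9 kcal/mol. On the height of this pass, the blind forecast of 24.0 kcal/mol for the barrier in electronic energy above the minimum at the reactant end of the path at ωB97M-V/def2-TZVP//B3LYP-D3(BJ)/ma-def2-SVP (with p functions on hydrogen) in a conductor-like polarizable continuum model of water lies 4.1 kcal/mol over the calculated value.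

I keep that bare electronic barrier as my reference. Now I walk through the other kinds of energy, one at a time. Next on my list stands a barrier in electronic energy with zero-point energy above the minimum at the reactant end of the path at ωB97M-V/def2-TZVP//B3LYP-D3(BJ)/ma-def2-SVP (with p functions on hydrogen) in a conductor-like polarizable continuum model of water that comes to 18.2 kcal/mol. Then comes a barrier in enthalpy above the minimum at the reactant end of the path at ωB97M-V/def2-TZVP//B3LYP-D3(BJ)/ma-def2-SVP (with p functions on hydrogen) in a conductor-like polarizable continuum model of water that comes to 18.5 kcal/mol. Free energy is the next kind, and I write down a barrier in free energy (harmonic, 1 atm) above the minimum at the reactant end of the path at ωB97M-V/def2-TZVP//B3LYP-D3(BJ)/ma-def2-SVP (with p functions on hydrogen) in a conductor-like polarizable continuum model of water that comes to 17.9 kcal/mol. I switch the standard state and note a barrier in free energy (harmonic, 1 M) above the minimum at the reactant end of the path at ωB97M-V/def2-TZVP//B3LYP-D3(BJ)/ma-def2-SVP (with p functions on hydrogen) in a conductor-like polarizable continuum model of water that comes to 17.9 kcal/mol.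

One treatment remains. The treatment of low modes after Grimme gives each vibration an entropy between that of a harmonic oscillator and that of a free rotor, closer to the rotor the softer the vibration, while zero-point energy and enthalpy stay harmonic. With that treatment I get a barrier in free energy (low modes after Grimme, 1 atm) above the minimum at the reactant end of the path at ωB97M-V/def2-TZVP//B3LYP-D3(BJ)/ma-def2-SVP (with p functions on hydrogen) in a conductor-like polarizable continuum model of water that comes to 17.8 kcal/mol. At the other standard state I have a barrier in free energy (low modes after Grimme, 1 M) above the minimum at the reactant end of the path at ωB97M-V/def2-TZVP//B3LYP-D3(BJ)/ma-def2-SVP (with p functions on hydrogen) in a conductor-like polarizable continuum model of water that comes to 17.8 kcal/mol.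

That finishes the barrier. Now I turn to where the step leads.

I record a -39.8 kcal/mol reaction energy in electronic energy between the minima at the two ends of the path at B3LYP-D3(BJ)/ma-def2-SVP (with p functions on hydrogen) in a conductor-like polarizable continuum model of water.

The calculation finds a -37.4 kcal/mol reaction energy in electronic energy between the minima at the two ends of the path at ωB97M-V/def2-TZVP//B3LYP-D3(BJ)/ma-def2-SVP (with p functions on hydrogen) in a conductor-like polarizable continuum model of water.

The blind forecast of -40.0 kcal/mol for the reaction energy in electronic energy between the minima at the two ends of the path at ωB97M-V/def2-TZVP//B3LYP-D3(BJ)/ma-def2-SVP (with p functions on hydrogen) in a conductor-like polarizable continuum model of water lies 2.6 kcal/mol under the calculated value.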